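Note to self, start from the ring: in `CC(C)(C)OC(=O)[CH:4]=[N+:5]=[N-:3].CS[CH:8]=[CH2:9]>>CS[C@@H:8]1[C@@H:4](C(=O)OC(C)(C)C)[N:5]=[N:3][CH2:9]1` the reacting atoms at the saddle point form a ring of five atoms, C4, N5, N3, C9 and C8, and at that saddle point the ester carbonyl group is s-trans to the reacting C4-N5 double bond.

Three of those atoms come from the diazo ester `CC(C)(C)OC(=O)[CH:4]=[N+:5]=[N-:3]`. C4 carries one hydrogen and the tert-butyl ester group, N5 is the nitrogen bonded to C4 and has a formal positive charge, and N3 is the end nitrogen with a formal negative charge. The other two atoms come from the vinyl sulfide `[CH2:9]=[CH:8]SC`. C8 carries the sulfur with its methyl group, and C9 is the methylene end.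

Now read the pairing off the product `CS[C@H:8]1[CH2:9][N:3]=[N:5][C@@H:4]1C(=O)OC(C)(C)C`. Two bonds form: C4-C8 and N3-C9. C4-N5 drops to a single bond, and C8-C9 drops to a single bond. The two nitrogens are joined by a double bond in the product.

Walk around the drawn product to check the connections: C4 to N5, N5 to N3, N3 to C9, C9 to C8, and C8 back to C4. That is a five-membered ring. The ester group and the sulfur stand on neighbouring ring carbons, C4 and C8, while the methylene C9 is bonded to N3. No hydrogen moves: C4 and C8 each carry one on both sides of the arrow, and C9 carries two. Both nitrogens stay in the product, and every atom of the two reactants is accounted for there. The product as drawn carries no formal charge on any atom, and C4 and C8 are its two stereocentres.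

So how high is the barrier of this step?

No structure was relaxed in a solvent: each number there rests on single points at the gas-phase geometries and is set against the gas phase; energies are electronic, at B3LYP-D3(BJ)/def2-SVP, the barrier counted from the complex of the two partners; 0.5 kcal/mol or less counts as about the same. In the calculation the step has a barrier of 23.0 kcal/mol in the gas phase. In the conductor-like model acetonitrile lowers the barrier by 0.8 kcal/mol and toluene lowers it by 0.5 kcal/mol: the second counts as about the same as in the gas phase. In SMD acetonitrile lowers the barrier by 1.7 kcal/mol and toluene lowers it by 1.2 kcal/mol. The two continuum models part most for acetonitrile: SMD gives a barrier 0.9 kcal/mol lower than the conductor-like model. Charges are IAO charges. The labelled atoms are C4 with its ester group, N5 and N3 of the diazo unit, and C8 with its sulfur and C9 of the vinyl unit; at them C4-C8 and N3-C9 form, and C4-N5 and C8-C9 drop to a single bond. Signs aside, the labelled atoms bear 0.29 e less charge at the transition state than at the reactant end of the path. Of every 100 steps computed alike whose labelled atoms bear over 0.10 e less charge, signs aside, at the transition state, acetonitrile in the conductor-like model lowers the barrier in 31, leaves it about the same in 36 and raises it in 33: this step is one of the 31 with the lower barrier; in SMD acetonitrile lowers this step's barrier.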